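The groups next to the metal come first, and you read them off this step: `[Pd+:5](<-[P:1](C)(C)C)(<-[OH:3][B-:4]([c:2]1sccc1)(O)O)[c:6]1c(CN2CCN(CC2)C(=O)Nc2ccc(C)nc2)sc2cc(ccc12)C>>[Pd:5](<-[OH:3][B:4](O)O)(<-[P:1](C)(C)C)([c:2]1sccc1)[c:6]1c(CN2CCN(CC2)C(Nc2ccc(C)nc2)=O)sc2cc(C)ccc21` Pd5 holds P1, O3 and C6. P1 belongs to trimethylphosphine. C6 sits on a benzothiophene with a methyl group on its benzene ring, and the carbon beside C6 carries a methylene link to a piperazine, which ends in a urea to a methylpyridine. On the other side, B4 carries O3, two further hydroxyl oxygens and the thienyl carbon C2, and it bears the negative charge while Pd5 bears the positive one. The drawing leaves it out, but C2 bridges B4 and Pd5 from the start. In kind, the step is a transmetalation from a bound boronate. What happens to the bonds? Pd5-C2 forms and C2-B4 breaks. Behind energies and structures stands the neural network potential OrbMol v2.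

The forecaster saw only the drawing and reasoned that much of the approach was already done, with a cationic metal holding a tetrahedral boronate through O3 and C2 already leaning onto Pd5, leaving C2 only to slide from boron to metal. The thienyl ring looked electron-rich, and its carbon beside sulfur carried a polarized bond to negatively charged boron, which suggested a ready migration, much like an electrophilic attack by the metal at the ipso position. Against this stood the strongly donating phosphine opposite C2, which the forecaster thought would weaken the new bond somewhat, along with mild crowding from the benzothiophene group and some strain in the ring of Pd5, O3, B4 and C2, while the side chain was taken for a spectator. That added up, in the forecaster's view, to a modest barrier. The forecaster also judged the step clearly downhill: the charge separation between cationic metal and anionic boron collapsed to a neutral complex, boron regained a planar oxygen-stabilized form and a strong metal-carbon bond formed, and only the weak hold of the neutral boric acid through O3 trimmed the gain. The saddle point was pictured as a fairly early, synchronous transfer, with the bond from C2 to B4 stretched and the contact from Pd5 to C2 already short.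

Turn now to the calculation, and hold that forecast against it. Only this step of the coupling was computed, starting from the bound boronate. Where did the two moving bonds stand? At the saddle point Pd5-C2 is 2.12 Å; it is 2.35 Å before the step and 2.04 Å after the step. Before the step C2-B4 is 1.65 Å, at the transition state 2.00 Å. The guess for the forming bond at the saddle point, 2.25 Å, was 0.13 Å too long. The guess for the breaking bond at the transition state, 1.85 Å, proved 0.15 Å too short. What do the atoms around them do? Before the step Pd5-O3 is 2.14 Å, at the transition state 2.15 Å. Around Pd5, C2 faces P1 and O3 faces C6 in the transition state. The angle C6-Pd5-O3 goes from 168° before the step to 164° at the saddle point and to 174° after the step. The angle Pd5-C2-B4 is 83° before the step and 79° in the transition state. The sum of the three oxygen-boron-oxygen angles at B4 moves from 332° through 345° in the transition structure to 360°. The potential was built to copy ωB97M-V with def2-TZVPD. Now for the energies. Gas-phase electronic energy is meant, measured from the starting minimum. The step has a barrier of 6.9 kcal/mol. The path began from a single starting conformer. The forecast of 10.0 kcal/mol for the barrier ended up 3.1 kcal/mol too high. The step ends 16.1 kcal/mol below its start. The end state faces a return barrier of 23.0 kcal/mol. The guess for the end minus the start, -13.0 kcal/mol, turned out 3.1 kcal/mol too high.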